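`C[NH:4][C:8](=[O:2])[C:3](=O)C(=O)O`

An amide carbon, C8, sits next to a ketone carbon, C3, and C3 also carries a carboxylic acid group; the amide nitrogen N4 bears a methyl group and a hydrogen. The reaction as drawn is `C[NH:4][C:8](=[O:2])[C:3](=O)C(=O)O>>[O+:2]#[C-:8].C[NH:4][C:3](=O)C(=O)O`. What is called its class here: steps of two public data sets, computed anew, whose bonds form, break and change in order between the same elements and in the same pattern as this one's.

What is the reactant? It is `C[NH:4][C:8](=[O:2])[C:3](=O)C(=O)O`, a chain of three carbonyl carbons in a row: the amide carbon C8 with its oxygen O2, the ketone carbon C3 with its own oxygen, and the carbon of the acid group. N4 with its methyl group stands at one end of that chain, and the hydroxyl group of the acid stands at the other.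

What leaves the step? Two molecules: carbon monoxide, `[C-]#[O+]`, and `CNC(=O)C(=O)O`, an amide of oxalic acid.

Which bonds change? In the reactant C8 has three neighbours: O2, N4 and C3. Two of those bonds go: C3-C8 breaks and N4-C8 breaks, and C8 keeps O2 as its one neighbour. C8-O2, a double bond in the reactant, is drawn as a triple bond in carbon monoxide, with a formal negative charge on C8 and a formal positive charge on O2. The new bond is N4-C3, which forms, and C3 now bears N4 as the amide nitrogen of the product.

Which bonds stay? As drawn, the oxygen on C3, the acid group, the methyl group and the hydrogen on N4 remain bonded as they were in the reactant.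

What shape do the reacting atoms take at the saddle point? There N4, C3 and C8 form a ring of three atoms, and C8-O2 lies outside it.

Barriers from the minimum at the reactant end of the path, in electronic energy, in the gas phase, on geometries optimised at B3LYP-D3(BJ)/def2-SVP. Between B3LYP/def2-SVP and B3LYP-D3(BJ)/def2-SVP this step's barrier moves by -0.5 kcal/mol: from 58.3 kcal/mol to 57.8 kcal/mol. That move has a median of -0.6 kcal/mol in its class (58 steps computed alike) and runs from -1.3 kcal/mol to -0.1 kcal/mol in eight of ten: this step lies inside that span. What to allow for on a next step of this class computed alike: 0.7 kcal/mol around the barrier at B3LYP/def2-SVP with the class's median added, as in eight of ten or more of these steps. On this step itself 58.3 kcal/mol with the median added gives 57.7 kcal/mol, 0.1 kcal/mol from the 57.8 kcal/mol at B3LYP-D3(BJ)/def2-SVP: within that allowance; with nothing added the two barriers lie 0.5 kcal/mol apart; this step is one of the 58 steps counted.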